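The question asks how high the barrier of the following step is and how that number varies with the level of theory: `O=C(C(F)(F)F)[C:1](COC/[CH:4]=[CH:7]/[CH:8]=[CH2:2])=[CH2:5]>>O=C(C(F)(F)F)[C@@:1]12COC[C@@H:4]1[CH:7]=[CH:8][CH2:2][CH2:5]2`.

As drawn, C1 carries the trifluoroacetyl group and is double-bonded to the methylene end C5. C1 also carries a chain of methylene, ether oxygen and methylene, and this chain ends on C4. C4 begins the four-carbon unit C4, C7, C8, C2, which has double bonds at C7-C4 and C2-C8 and a methylene end at C2. Two bonds form, C2-C5 and C4-C1. Along the way C5-C1, C7-C4 and C2-C8 drop to single bonds, and C8-C7 rises to a double bond. The product as drawn has a five-membered ring holding the ether oxygen, fused to a six-membered ring. As drawn, from left to right, this step is an intramolecular Diels-Alder reaction. At the saddle point treated here the ring fusion is cis, and the non-reacting carbonyl group on C1 is s-cis.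

The forecaster reasoned that the trifluoromethyl ketone should make this step easier than an unactivated one. The forecaster thought that the short tether should organise the partners, and it reasoned that the diene would still pay for reaching its s-cis conformation. The linker was expected to cost something as well, because it would have to span the forming bond. For the overall energy change, the forecaster reasoned that trading two pi bonds for two sigma bonds should be strongly exothermic; it expected the fused rings and the lost conjugation of the ketone to trim that gain.

A number for the barrier needs a convention: energies are given in electronic energy at ωB97M-V/def2-TZVP//B3LYP-D3(BJ)/def2-SVP in the gas phase, unless something else is named, and a barrier is counted from the reactant at its lowest located minimum. For this saddle point the calculation arrives at a barrier in electronic energy above the reactant at its lowest located minimum at ωB97M-V/def2-TZVP//B3LYP-D3(BJ)/def2-SVP in the gas phase that comes to 23.0 kcal/mol. The blind forecast of 19.0 kcal/mol for the barrier in electronic energy above the reactant at its lowest located minimum at ωB97M-V/def2-TZVP//B3LYP-D3(BJ)/def2-SVP in the gas phase came out 4.0 kcal/mol too low.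

The same saddle point can be priced at other levels of theory. Side by side, keeping the structures of the saddle point and of the minima on both sides as B3LYP-D3(BJ)/def2-SVP gave them, the barrier in electronic energy above the reactant at its lowest located minimum in the gas phase is 16.6 kcal/mol at B3LYP-D3(BJ)/def2-SVP, 24.4 kcal/mol at B3LYP/6-31G(d), 20.8 kcal/mol at M06-2X/6-311+G(d,p), 23.1 kcal/mol at ωB97X-D/6-311+G(d,p) and 23.0 kcal/mol at ωB97M-V/def2-TZVP. Taking the shifts one at a time, in electronic energy in the gas phase, the change from B3LYP-D3(BJ)/def2-SVP to B3LYP/6-31G(d)//B3LYP-D3(BJ)/def2-SVP raises the barrier, counted from the reactant at its lowest located minimum, by 7.7 kcal/mol. Next, in electronic energy in the gas phase, the change from B3LYP-D3(BJ)/def2-SVP to M06-2X/6-311+G(d,p)//B3LYP-D3(BJ)/def2-SVP raises the barrier, counted from the reactant at its lowest located minimum, by 4.2 kcal/mol. Finally, in electronic energy in the gas phase, the change from B3LYP-D3(BJ)/def2-SVP to ωB97X-D/6-311+G(d,p)//B3LYP-D3(BJ)/def2-SVP raises the barrier, counted from the reactant at its lowest located minimum, by 6.4 kcal/mol.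

Where does the step lead? It leads to the fused product `O=C(C(F)(F)F)[C@]12CCC=C[C@H]1COC2`. The path ends with a reaction energy in electronic energy between the minima at the two ends of the path at ωB97M-V/def2-TZVP//B3LYP-D3(BJ)/def2-SVP in the gas phase that comes to -41.6 kcal/mol. The same path has a reaction energy in electronic energy between the minima at the two ends of the path at B3LYP-D3(BJ)/def2-SVP in the gas phase that comes to -37.2 kcal/mol. The step also has a reaction energy in electronic energy between the separate, relaxed molecules of the two sides at ωB97M-V/def2-TZVP//B3LYP-D3(BJ)/def2-SVP in the gas phase that comes to -37.4 kcal/mol. The blind forecast of -37.0 kcal/mol for the reaction energy in electronic energy between the separate, relaxed molecules of the two sides at ωB97M-V/def2-TZVP//B3LYP-D3(BJ)/def2-SVP in the gas phase came out 0.4 kcal/mol too high, which counts as a hit.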